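At the reactant end of the path, before any bond has started to change, two separate molecules are present, and the whole step is drawn as `C[C:7]#[N+:3][CH2-:2].COC[C:5]#[N:6]>>COC[C:5]1=[N:6][CH2:2][N:3]=[C:7]1C`. The step drawn here, read from left to right, is a 1,3-dipolar cycloaddition of a nitrile ylide to a nitrile.

The nitrile ylide `C[C:7]#[N+:3][CH2-:2]` offers a chain of three labelled atoms: C2, N3 and C7. C2 is a methylene end that carries two hydrogens and the formal negative charge. N3 carries the formal positive charge and has no substituent of its own: its neighbours are C2, through a single bond as drawn, and C7, through a triple bond. C7 bears a methyl group. The nitrile `COC[C:5]#[N:6]`, methoxyacetonitrile, offers two labelled atoms, C5 and N6, joined by a triple bond. N6 is a terminal nitrogen with no substituent. C5 bears a methylene group, and that methylene carries a methoxy group, so the oxygen atom stands outside the labelled atoms. The methyl group and the methoxymethyl group keep all their own bonds on both sides of the arrow.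

Two bonds form. C7-C5 is a new carbon-carbon bond: it joins the methyl-bearing end of the ylide to the nitrile carbon. C2-N6 is a new carbon-nitrogen bond: it joins the methylene end of the ylide to the nitrile nitrogen. No bond is drawn as breaking, and no atom leaves either molecule. C2 and C7 are already linked through N3, and C5 and N6 are already linked to each other, so the two new bonds close a ring. The product `COC[C:5]1=[N:6][CH2:2][N:3]=[C:7]1C` holds a five-membered ring. Going round it from C5, the ring runs through N6, C2, N3 and C7 and back to C5. C5-N6 drops to a double bond. A second double bond joins N3 and C7. C2 keeps its two hydrogens and now stands as a methylene group between the two ring nitrogens. The product bears no formal charge. The methyl group stays on C7 and the methoxymethyl group stays on C5, and these two substituted carbons are now neighbours in the ring.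

How far a bond has come means the share that it has made of its change in Wiberg bond order between the path's two ends; energies are electronic, at B3LYP-D3(BJ)/def2-SVP, in the gas phase, counted from the complex of the two partners. 8.3 kcal/mol is the barrier, -56.6 kcal/mol the reaction energy. The saddle point in numbers: C7-C5 2.24 Å (bond order 0.28) and C2-N6 2.41 Å (bond order 0.21). At the saddle point the two forming bonds have come 24% of their way on the mean; its class, 32 steps computed alike, has a median of 23%, with eight of ten from 18% to 24%: this step lies at the upper edge of that span, within a point of its end. Up to a reaction energy of -57.0 kcal/mol, their median, these steps make up the more downhill half, with saddle points at a median of 22%; the other half at 24%: in this class the bonds have come less far at the saddle points of the more downhill steps; this step is of the less downhill half. From class to class: of the 154 classes computed alike, the third whose median reaction energies are the most downhill (-108.0 kcal/mol to -35.0 kcal/mol) has its classes' saddle points at a median of 26%, the middle third 39%, the third at the uphill end (-10.0 kcal/mol to +38.3 kcal/mol) 51%; this step's class, at -57.0 kcal/mol, is of the first third; for related steps textbooks know this direction, the more downhill the earlier the saddle point, as the Hammond postulate. Within 5 points of the median of this step's class: there lie eight of ten or more of its steps, and so much a next step of the class has to allow for; less far the more downhill that next step is.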